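Two bonds have to be made in `[N-:6]=[N+:1]=[CH2:2].O[C:9]#[CH:8]>>O[C:9]1=[CH:8][CH2:2][N:1]=[N:6]1`: C9-N6 and C2-C8. Nothing breaks outright. C9-C8 drops to a double bond, and C2-N1 drops to a single bond. Partner A is `[CH2:2]=[N+:1]=[N-:6]`, which bears N1, C2 and N6, and partner B is `[CH:8]#[C:9]O`, which bears C8 and C9. N1 sits in the middle of partner A, with N6 at one end and the methylene end C2 at the other. The hydroxyl group sits directly on C9, and C8 carries one hydrogen. The product holds a ring of five atoms.

I have five things to settle. Do the bonds change in one go, or through an intermediate? How long are the new bonds at the saddle point? Which partner hands over electrons? What does the bending cost? How high is the climb?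

I take the path itself to begin with. Along the path the bonds change in one stage. At the transition state the reacting atoms form a ring of five atoms. The optimised structure has C9-N6 at 2.31 Å and C2-C8 at 2.31 Å at the transition state. The finished ring has C9-N6 at 1.42 Å at the product end of the path and C2-C8 at 1.49 Å.

I need a yardstick now: by bond order is meant the Wiberg bond order in the IAO basis, by charge the IAO charge, at B3LYP-D3(BJ)/def2-SVP. How far has each new bond come? C9-N6 stands at 22% of its change in bond order at the transition state, and C2-C8 stands at 27% of its change in bond order. On average the two forming bonds stand at 24% of their change in bond order, and the transition state is early. For the bonds already present, the saddle point shows a bond order of 2.27 for N6-N1 at the transition state, a bond order of 2.47 for C9-C8 and a bond order of 1.36 for C2-N1.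

Now the electrons. Which way does charge go? Partner A has given up 0.08 e of charge at the transition state, and partner B has taken up 0.08 e of charge at the transition state. Which orbital pair lies closer? In the calculation, the gap from the HOMO of partner B to the LUMO of partner A at B3LYP-D3(BJ)/def2-SVP, 5.4 eV, is smaller than the gap from the HOMO of partner A to the LUMO of partner B at B3LYP-D3(BJ)/def2-SVP, 6.7 eV.

I turn to energies. Barriers are counted from the complex of the two partners; unless something else is named they are given in electronic energy, in the gas phase, at ωB97M-V/def2-TZVP//B3LYP-D3(BJ)/def2-SVP. What does it cost to bend each partner? Computed, the electronic distortion energy of partner B at B3LYP-D3(BJ)/def2-SVP in the gas phase, 8.5 kcal/mol, is smaller than that of partner A, 16.8 kcal/mol. Against that cost stands an electronic interaction energy of -13.7 kcal/mol between the two distorted partners at the transition state at B3LYP-D3(BJ)/def2-SVP in the gas phase.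

How high is the climb? The calculation gives a barrier of 20.4 kcal/mol in electronic energy above the complex of the two partners at ωB97M-V/def2-TZVP//B3LYP-D3(BJ)/def2-SVP in the gas phase. Where does the step end? It ends with a -63.7 kcal/mol reaction energy in electronic energy between the minima at the two ends of the path at ωB97M-V/def2-TZVP//B3LYP-D3(BJ)/def2-SVP in the gas phase.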